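The reactant `O[C@@H:6]1[CH:7]=[CH:5][CH2:3]CC1` is a six-membered carbon ring with one double bond, C5-C7. On one side of that double bond stands C6, which carries the hydroxyl group and the hydrogen H6. On the other side stands C3, a methylene carbon of the ring, one of whose hydrogens is H3. Two further methylene groups join C3 and C6 on the opposite side of the ring.

What has to happen for the products `[H][H]` and `O[C:6]1=[CH:7][CH:5]=[CH:3]CC1` to come out? C6-H6 breaks, C3-H3 breaks, and H6-H3 forms as the bond of the hydrogen molecule. In the carbon skeleton, C6-C7 rises to a double bond, C5-C7 drops to a single bond, and C3-C5 rises to a double bond. The hydroxyl group then stands on a carbon of the new diene unit.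

Which atoms take part at the saddle point? H6, C6, C7, C5, C3 and H3 form a ring of six atoms there. The saddle point and the minima on both sides of it were optimised at B3LYP-D3(BJ)/def2-SVP, and the other two levels are single points on these structures.

How high is the climb to this saddle point? A convention is needed for the answer: energies are given in electronic energy at B3LYP-D3(BJ)/def2-SVP in the gas phase, unless something else is named, and a barrier is counted from the minimum at the reactant end of the path. For this step the calculation gives a barrier in electronic energy above the minimum at the reactant end of the path at B3LYP-D3(BJ)/def2-SVP in the gas phase that comes to 52.1 kcal/mol.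

What does the barrier become when the level changes? From the calculation comes a barrier in electronic energy above the minimum at the reactant end of the path at M06-2X/def2-TZVP//B3LYP-D3(BJ)/def2-SVP in the gas phase that comes to 59.3 kcal/mol. The third level yields a barrier in electronic energy above the minimum at the reactant end of the path at ωB97M-V/def2-TZVP//B3LYP-D3(BJ)/def2-SVP in the gas phase that comes to 59.0 kcal/mol.

Where does the product side lie? At the geometry's own level the calculation gives a reaction energy of 21.6 kcal/mol in electronic energy between the minima at the two ends of the path at B3LYP-D3(BJ)/def2-SVP in the gas phase. Next comes a reaction energy of 23.0 kcal/mol in electronic energy between the minima at the two ends of the path at M06-2X/def2-TZVP//B3LYP-D3(BJ)/def2-SVP in the gas phase. The third level gives a reaction energy of 24.1 kcal/mol in electronic energy between the minima at the two ends of the path at ωB97M-V/def2-TZVP//B3LYP-D3(BJ)/def2-SVP in the gas phase.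

How much does the barrier move away from the value of the geometry's own level? According to the calculation, set against B3LYP-D3(BJ)/def2-SVP, M06-2X/def2-TZVP//B3LYP-D3(BJ)/def2-SVP raises the barrier, counted from the minimum at the reactant end of the path, by 7.2 kcal/mol, both in electronic energy in the gas phase. For the remaining level the calculation finds that, set against B3LYP-D3(BJ)/def2-SVP, ωB97M-V/def2-TZVP//B3LYP-D3(BJ)/def2-SVP raises the barrier, counted from the minimum at the reactant end of the path, by 6.9 kcal/mol, both in electronic energy in the gas phase.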